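Which bonds have to be made and broken in `O=[C:1]1[CH2:4][C@:7](c2ccccn2)(C(F)(F)F)[O:5]1>>O=[C:1]=[O:5].FC(F)(F)[C:7](c1ccccn1)=[CH2:4]`, and what stands on each side of the arrow?

As drawn, from left to right, this step is a loss of carbon dioxide from a beta-lactone ([2+2] cycloreversion to an alkene).

C4-C1 and C7-O5 break. No pair of atoms that is apart on the left is bonded on the right. The new bonding lies between atoms already joined: C4-C7 rises to a double bond, and O5-C1 rises to a double bond.

The reactant `O=[C:1]1[CH2:4][C@:7](c2ccccn2)(C(F)(F)F)[O:5]1` is a four-membered lactone. C1 is its carbonyl carbon, with the exocyclic oxygen and ring bonds to C4 and O5. C4 is a methylene carbon that links C1 to C7. O5 is the ring oxygen, bonded to C1 and C7. C7 bears no hydrogen: its four bonds go to C4, O5, the trifluoromethyl group and a pyridine ring, which is attached through the ring carbon next to its nitrogen. The drawing gives C7 a defined configuration.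

On the product side, `O=[C:1]=[O:5]` is carbon dioxide, with C1 as its carbon and O5 as one of its two oxygens. The second product, `[CH2:4]=[C:7](c1ccccn1)C(F)(F)F`, is an alkene with a methylene end at C4. Its other end, C7, bears the trifluoromethyl group and the pyridine ring and is no stereocentre.

A reaction energy is the difference between the separate, relaxed molecules of the two sides; all energies are electronic energies in the gas phase; both levels are run on one set of geometries, from B3LYP-D3(BJ)/def2-SVP.

For this step the calculation gives a reaction energy of -11.8 kcal/mol at M06-2X/def2-TZVP and of -9.5 kcal/mol at ωB97M-V/def2-TZVP: a shift of +2.3 kcal/mol.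

Over 172 counted steps of this class, shifts run from +1.2 kcal/mol to +2.3 kcal/mol in eight cases of ten, with a median of +1.9 kcal/mol; among those counted, this step lies at the upper end of that span.

With a further step of this class in hand, the class's rule gives its reaction energy at ωB97M-V/def2-TZVP as the one at M06-2X/def2-TZVP plus 1.9 kcal/mol, give or take 0.7 kcal/mol (how far the span above reaches from its median); what the margin covers is the shift's spread among the counted steps, not the error of either level.

For this step the rule yields -11.8 kcal/mol plus 1.9 kcal/mol, that is -9.9 kcal/mol; the value computed at ωB97M-V/def2-TZVP is -9.5 kcal/mol, a gap of 0.4 kcal/mol, inside the margin.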